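`C[C:5](=[C:3](N)N)/[CH:7]=[CH:9]\N`

Bond bookkeeping to start: C3-C9 forms, and that is the only new bond. Along with it C3-C5 drops to a single bond, C5-C7 rises to a double bond, and C7-C9 drops to a single bond. Nothing breaks outright.

The starting material is `C[C:5](=[C:3](N)N)/[CH:7]=[CH:9]\N`. C3 carries two amino groups and is doubly bonded to C5, which carries the methyl group. C5 is joined to C7, C7 is doubly bonded to C9, and C9 carries one amino group. The two ends of this four-carbon chain are C3 and C9, so joining them closes a ring. The product is `C[C:5]1=[CH:7][CH:9](N)[C:3]1(N)N`, a four-membered carbocycle with the double bond now between the methyl-bearing carbon and its ring neighbour. At the saddle point the reacting atoms form a ring of four atoms.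

The saddle point and the minima on both sides of it were optimised at B3LYP-D3(BJ)/def2-SVP in the gas phase. The other levels are single points on those structures.

Questions for these notes. How high is the barrier for this ring closure? By how much does the number differ when the energy is taken at another level? Is the product end above or below the reactant end?

Convention, so I do not mix things up later: energies are given in electronic energy at B3LYP-D3(BJ)/def2-SVP in the gas phase, unless something else is named, and a barrier is counted from the minimum at the reactant end of the path.

Shifts come ahead of the absolute values, taking the other levels one by one. For the ring closure, in electronic energy in the gas phase, the change from B3LYP-D3(BJ)/def2-SVP to M06-2X/def2-TZVP//B3LYP-D3(BJ)/def2-SVP raises the barrier, counted from the minimum at the reactant end of the path, by 3.5 kcal/mol. Then, for the same saddle point, in electronic energy in the gas phase, the change from B3LYP-D3(BJ)/def2-SVP to ωB97M-V/def2-TZVP//B3LYP-D3(BJ)/def2-SVP raises the barrier, counted from the minimum at the reactant end of the path, by 1.7 kcal/mol.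

Now the barriers themselves, same order of levels. The closure of the ring has a 51.9 kcal/mol barrier in electronic energy above the minimum at the reactant end of the path at B3LYP-D3(BJ)/def2-SVP in the gas phase. The next entry for the step is a 55.4 kcal/mol barrier in electronic energy above the minimum at the reactant end of the path at M06-2X/def2-TZVP//B3LYP-D3(BJ)/def2-SVP in the gas phase. The remaining entry is a 53.6 kcal/mol barrier in electronic energy above the minimum at the reactant end of the path at ωB97M-V/def2-TZVP//B3LYP-D3(BJ)/def2-SVP in the gas phase.

Reaction energies, kept apart from the barriers. Going from the open chain to the ring comes with a 19.9 kcal/mol reaction energy in electronic energy between the minima at the two ends of the path at B3LYP-D3(BJ)/def2-SVP in the gas phase. The following entry is a 17.3 kcal/mol reaction energy in electronic energy between the minima at the two ends of the path at M06-2X/def2-TZVP//B3LYP-D3(BJ)/def2-SVP in the gas phase. The calculation also has a 14.2 kcal/mol reaction energy in electronic energy between the minima at the two ends of the path at ωB97M-V/def2-TZVP//B3LYP-D3(BJ)/def2-SVP in the gas phase.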